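`[CH:4]#[N+:5][CH2-:8].CN(C)C(=O)[CH:7]=[C:6](C)C>>CN(C)C(=O)[C@H:7]1[CH:4]=[N:5][CH2:8][C:6]1(C)C`

`[CH:4]#[N+:5][CH2-:8].COC(OC)[CH:7]=[C:6](C)C>>COC(OC)[C@@H:7]1[CH:4]=[N:5][CH2:8][C:6]1(C)C`

Read from left to right, both reactions drawn here are of one class: each is a 1,3-dipolar cycloaddition of a nitrile ylide to an alkene.

One change between the two drawings: the group on C7 is dimethylcarbamoyl in the dimethylcarbamoyl member and dimethoxymethyl in the dimethoxymethyl member. The dipole is the same molecule in both, the unsubstituted nitrile ylide. C4 carries one hydrogen and a triple bond to N5, N5 has the formal plus charge, and C8 is a methylene end with the formal minus charge. The alkene partner has C6 bearing two methyl groups, and C7 bearing one hydrogen plus the varied group. Note the attachment: the dimethylcarbamoyl group joins C7 through its carbonyl carbon, which also bears a dimethylamino nitrogen, and the dimethoxymethyl group joins C7 through a carbon bearing one hydrogen and two methoxy groups. The varied group therefore sits directly on a reacting atom, one that gains a bond. For both reactions, two bonds form, C4-C7 and C8-C6, and C7-C6 drops to a single bond. The triple bond of the ylide is drawn in the product as a double bond between C4 and N5. Each product is a five-membered ring of C7, C4, N5, C8 and C6, a cyclic imine with both methyl groups on C6 and the varied group on C7.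

No structure is optimised anew for either level: the geometries are those of B3LYP-D3(BJ)/def2-SVP; the kind of energy and the medium stay the same throughout: electronic energy, in the gas phase; at 1.0 kcal/mol or less a gap counts as too close to call; for either member a barrier is the height above the separated molecules.

The dimethylcarbamoyl member comes to a barrier of 8.2 kcal/mol at M06-2X/def2-TZVP, the dimethoxymethyl member to one of 10.2 kcal/mol; the dimethylcarbamoyl member's is the lower by 2.0 kcal/mol.

For the dimethylcarbamoyl member the barrier at ωB97M-V/def2-TZVP is 7.8 kcal/mol, for the dimethoxymethyl member it is 10.0 kcal/mol, a gap of 2.2 kcal/mol with the dimethylcarbamoyl member as the lower.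

Set against M06-2X/def2-TZVP, ωB97M-V/def2-TZVP moves the dimethylcarbamoyl member's barrier by -0.4 kcal/mol and the dimethoxymethyl member's by -0.2 kcal/mol; with its sign, as the dimethoxymethyl member's barrier less the dimethylcarbamoyl member's, the gap reads +2.0 kcal/mol and then +2.2 kcal/mol: a move of 0.2 kcal/mol.

Across 232 counted pairs of 229 reactions in this class, barriers move by 0.2 kcal/mol in the median, gaps by 0.2 kcal/mol, each taken without its sign; in eight of ten pairs the gap moves by 0.4 kcal/mol at most; the order that is called at M06-2X/def2-TZVP, in 180 pairs, stands at ωB97M-V/def2-TZVP in 175, is turned round in none and is too close to call in 5; the class's count takes in this pair too.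

Where a further pair of the class comes in, the gap at ωB97M-V/def2-TZVP is estimated as the gap at M06-2X/def2-TZVP, plus or minus 0.4 kcal/mol in eight cases of ten; a single barrier moves no further here than a gap: 0.2 kcal/mol in the median against 0.2 kcal/mol; what is counted is what the change of level does to a pair's gap, not the error of either level.

For this pair the gap's move is 0.2 kcal/mol: within the 0.4 kcal/mol that covers eight cases of ten; the order of the two holds, with the dimethylcarbamoyl member the lower at M06-2X/def2-TZVP as at ωB97M-V/def2-TZVP.

How often such an estimate holds was counted on some computed cases of the class; for further cases it may hold less often.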